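`CC(=O)[CH:2]=[N+:4]=[N-:5].CC(=O)N[C:1](C)=[CH2:9]`

Notes to self. Groups at the reacting atoms: an acetyl group on C2, a methyl group and an acetamido nitrogen on C1, two hydrogens and nothing else on C9, all as drawn in `CC(=O)[CH:2]=[N+:4]=[N-:5].CC(=O)N[C:1](C)=[CH2:9]>>CC(=O)N[C@@:1]1(C)[C@@H:2](C(C)=O)[N:4]=[N:5][CH2:9]1`. As drawn, from left to right, this step is a 1,3-dipolar cycloaddition of a diazo compound to an alkene.

The diazo compound, `CC(=O)[CH:2]=[N+:4]=[N-:5]`, holds the three-atom chain C2, N4, N5. C2 carries one hydrogen and is joined to the carbonyl carbon of the acetyl group. N4, in the middle of the chain, has the formal plus charge. N5, at the end, has the formal minus charge and bears no substituent.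

The alkene, `[CH2:9]=[C:1](C)NC(C)=O`, has its double bond between C1 and C9. C1 is the substituted end: it holds the methyl group and the amide nitrogen, and that nitrogen keeps its own hydrogen and its acetyl group. C9 is a methylene end.

Now the pairing, read off the labels: C2 meets C1, and N5 meets C9. Two bonds form, C2-C1 and N5-C9. No bond breaks. C2-N4 drops to a single bond, and C1-C9 drops to a single bond. N4-N5 is drawn as a double bond on both sides of the arrow. None of the bonds inside the two acetyl groups, the methyl group or the amide changes.

In the product, `CC(=O)N[C@:1]1(C)[CH2:9][N:5]=[N:4][C@@H:2]1C(C)=O`, a new ring closes through C1, C2, N4, N5 and C9, and the formal charges are gone. C1 now bears the methyl group, the amide nitrogen and two ring carbons, and has no hydrogen. C2 bears its hydrogen, the acetyl group, C1 and N4. Both are stereocentres, each drawn with a defined configuration.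

B3LYP-D3(BJ)/def2-SVP for energies, geometries and harmonic frequencies alike, ideal gases at 298.15 K and 1 atm each; in this class two molecules meet at the saddle point, and barriers count from the separated molecules. From electronic to Gibbs free energy a barrier adds three changes: zero-point energy, thermal enthalpy, and entropy times minus the temperature. This reaction's barrier: 14.5 kcal/mol in electronic energy, 30.7 kcal/mol in free energy; the correction is +16.2 kcal/mol. The entropy term alone comes to +15.5 kcal/mol: at the saddle point two molecules move as one unit, and free motion has turned into vibration. Four in five of 641 counted reactions of the class show a correction from +13.4 kcal/mol to +15.5 kcal/mol, median +14.4 kcal/mol; here it lies over that range. Among these reactions a correction of +14.4 kcal/mol brought the electronic barrier to the one in free energy, within a margin of 1.1 kcal/mol, in at least four cases in five. Here: 14.5 kcal/mol plus 14.4 kcal/mol makes 28.9 kcal/mol, against 30.7 kcal/mol computed: 1.8 kcal/mol apart, outside the margin.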